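Reading the drawing of `C=[CH:1][C:9](C)(N[CH:3]=[O:8])[OH:7]>>C=[CH:1][CH:3](N[C:9](C)=[O:7])[OH:8]`: C9 bears a methyl group, the hydroxyl oxygen O7, the amide nitrogen and the vinyl group through C1, and that nitrogen carries the formyl carbon C3, double-bonded to O8 and holding its own hydrogen. In this step, as in every member of its class, a carbon-carbon bond forms, a hydrogen-oxygen bond forms, a carbon-carbon bond breaks, a hydrogen-oxygen bond breaks, a carbon-oxygen single bond becomes a double bond and a carbon-oxygen double bond becomes a single bond; the members are steps that start from one molecule, all from two public data sets and recomputed here. The class takes in which changing bonds share an atom and leaves out all else in a structure; in size the members go up to 10 non-hydrogen atoms. The reactant `C=[CH:1][C:9](C)([OH:7])N[CH:3]=[O:8]` is an open chain, a formamide whose nitrogen sits on a carbon that also holds a hydroxyl group. C1 is the inner carbon of the vinyl group, and H7 is the hydroxyl hydrogen on O7. At the saddle point, C1, C3, O8, H7, O7 and C9 form a ring of six atoms. C9-C1 breaks and C3-C1 forms, handing the vinyl group from C9 over to C3. O7-H7 breaks and O8-H7 forms, passing H7 from one oxygen to the other. C9-O7 rises to a double bond, and C3-O8 drops to a single bond. The product `C=[CH:1][CH:3]([OH:8])N[C:9](C)=[O:7]` is an acetamide: C9 is now a carbonyl carbon with O7 as its oxygen, and C3 bears the vinyl group and a new hydroxyl group. Gas phase, electronic energies, barriers from the minimum at the reactant end of the path; the geometries come from B3LYP-D3(BJ)/def2-SVP. At M06-2X/def2-TZVP this step's barrier is 73.2 kcal/mol, at ωB97M-V/def2-TZVP 73.0 kcal/mol: a move by -0.2 kcal/mol. Its class, 178 steps computed alike, has a median of +0.4 kcal/mol for that change, with eight of ten from -0.5 kcal/mol to +2.2 kcal/mol: this step lies inside that span. A small median move, +0.4 kcal/mol: the allowance is what to mind; the barrier at ωB97M-V/def2-TZVP of a next step computed alike is estimated by its barrier at M06-2X/def2-TZVP with the class's median added, give or take 1.8 kcal/mol: in the class itself that held for eight of ten or more of the steps. Two distances for this step: 0.2 kcal/mol between its barriers at M06-2X/def2-TZVP and at ωB97M-V/def2-TZVP as they stand, 0.6 kcal/mol once the median is added (73.6 kcal/mol): the latter is within the allowance; for this one step adding the median widens the miss. This step is one of the 178 steps counted.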